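`C[CH:7]([NH:4][NH:1]N)[CH3:3]`

An isopropyl group sits on N4 and an amino group on N1 of the single reactant, a chain of three nitrogen atoms: `C[CH:7]([NH:4][NH:1]N)[CH3:3]>>C[CH-:7]/[NH+:4]=[N:1]\N.[CH4:3]`. The bonds that change in this step: a carbon-hydrogen bond forms, a carbon-carbon bond breaks, a hydrogen-nitrogen bond breaks and a nitrogen-nitrogen single bond becomes a double bond; the members of its class, steps that start from one molecule, drawn from a public data set and recomputed here, share this pattern. The sorting looks at the changing bonds and at which of them share an atom, at nothing beyond in the molecule; the members hold up to 10 non-hydrogen atoms. The isopropyl carbon C7 bears one hydrogen, one unlabelled methyl group and the methyl group C3, and its fourth bond runs to N4. Besides its bonds to C7 and N1, N4 bears one hydrogen. N1 bears H1 beside N4 and the terminal amino nitrogen. The reactant carries no formal charge. The hydrogen H1 passes from N1 to C3, and C3 parts from C7: the C3-H1 bond forms, while the C7-C3 and N1-H1 bonds break. At the saddle point the reacting atoms H1, C3, C7, N4 and N1 form a ring of five atoms. One product is methane, made up of C3, H1 and the three hydrogens of the methyl group. The other product carries a new N4-N1 double bond; in it N4 bears a hydrogen and a formal positive charge, and C7 bears a hydrogen, the unlabelled methyl group and a formal negative charge. Geometries from B3LYP-D3(BJ)/def2-SVP; on them electronic energies in the gas phase, barriers from the minimum at the reactant end of the path. This step's barrier is 70.4 kcal/mol at B3LYP/def2-SVP and 69.8 kcal/mol at B3LYP-D3(BJ)/def2-SVP: it moves by -0.6 kcal/mol. That move has a median of -0.4 kcal/mol in its class (57 steps computed alike) and runs from -0.9 kcal/mol to +0.3 kcal/mol in eight of ten: this step lies inside that span. In the median the class hardly moves, by -0.4 kcal/mol: what matters is the allowance; what carries over to a next step computed alike is the barrier at B3LYP/def2-SVP plus the class's median, with an allowance of 0.7 kcal/mol, as an estimate of the barrier at B3LYP-D3(BJ)/def2-SVP: of the steps counted, eight of ten or more bear that out. If nothing is added, this step's barrier at B3LYP/def2-SVP is 0.6 kcal/mol off the one at B3LYP-D3(BJ)/def2-SVP; once the median is added the distance is 0.2 kcal/mol (the sum: 70.0 kcal/mol): within the allowance. This step is itself among the 57 steps counted.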